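`C[CH:2]=[C:3]=O.COc1ccccc1[CH:5]=[O:7]>>COc1ccccc1[C@@H:5]1[C@@H:2](C)[C:3](=O)[O:7]1`

`C[CH:2]=[C:3]=O.Fc1cc(F)cc([CH:5]=[O:7])c1>>C[C@H:2]1[C:3](=O)[O:7][C@@H:5]1c1cc(F)cc(F)c1`

Read from left to right, both reactions drawn here are of one class: each is a [2+2] cycloaddition of a ketene with a carbonyl compound to a beta-lactone.

The single change between the two structures is the aryl group on C5: a 2-methoxyphenyl ring in the 2-methoxyphenyl member, a 3,5-difluorophenyl ring in the 3,5-difluorophenyl member. C5 is the aldehyde carbon and O7 is the aldehyde oxygen. The changed group stands directly on a reacting atom, one that takes a new bond. In the 2-methoxyphenyl member the methoxy group stands on the ring carbon ortho to the attachment point of C5; in the 3,5-difluorophenyl member the two fluorines stand on the ring carbons meta to it. The partner is the same in both members: methylketene, whose C2 carries the methyl group and one hydrogen, and whose central carbon C3 carries the ketene oxygen. In both reactions C2-C5 forms and C3-O7 forms. C2-C3 drops to a single bond, and C5-O7 drops to a single bond. Each product has a four-membered ring of three carbons and one oxygen. The ketene oxygen stays on C3 as the lactone carbonyl, the methyl group stays on C2, and the aryl group stays on C5, which still carries its hydrogen.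

A gap is called only where it is larger than 1.0 kcal/mol; either member's barrier starts from the separated molecules; the energies at both levels rest on the geometries optimised at B3LYP-D3(BJ)/def2-SVP; the kind of energy and the medium stay the same throughout: electronic energy, in the gas phase.

For the 2-methoxyphenyl member the barrier at B3LYP/def2-SVP is 18.0 kcal/mol, for the 3,5-difluorophenyl member it is 20.6 kcal/mol: the two lie 2.6 kcal/mol apart, and the 2-methoxyphenyl member has the lower barrier.

The barriers at B3LYP-D3(BJ)/def2-SVP are 13.5 kcal/mol for the 2-methoxyphenyl member and 16.1 kcal/mol for the 3,5-difluorophenyl member; the gap is 2.6 kcal/mol, and the lower barrier is the 2-methoxyphenyl member's.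

From B3LYP/def2-SVP to B3LYP-D3(BJ)/def2-SVP the 2-methoxyphenyl member's barrier moves by -4.5 kcal/mol and the 3,5-difluorophenyl member's by -4.5 kcal/mol; the gap, the 3,5-difluorophenyl member's barrier less the 2-methoxyphenyl member's, stays at +2.6 kcal/mol: unchanged to the tenth.

Across 461 counted pairs of 357 reactions in this class, the median size of a barrier's move is 5.6 kcal/mol, that of a gap's move 0.7 kcal/mol; 1.4 kcal/mol or less is the move of eight gaps in ten; the order that is called at B3LYP/def2-SVP, in 356 pairs, stands at B3LYP-D3(BJ)/def2-SVP in 318, is turned round in 1 and is too close to call in 37; this pair is among those counted.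

For a further pair of this class, what the gap is at B3LYP/def2-SVP serves as the estimate at B3LYP-D3(BJ)/def2-SVP, and eight of ten stay within 1.4 kcal/mol of that; against a gap's 0.7 kcal/mol, a barrier's own median move is 5.6 kcal/mol: twice as much or more; these numbers leave aside how near either level comes to the truth.

With 0.0 kcal/mol, the move of this pair's gap lies within the allowance of 1.4 kcal/mol; the pair's order holds: the 2-methoxyphenyl member has the lower barrier at B3LYP/def2-SVP and at B3LYP-D3(BJ)/def2-SVP.

How often such an estimate holds was counted on some computed cases of the class; for further cases it may hold less often.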